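In `COC(OC)c1cccc[c:1]1[O:5][C:8](C)=[S:7]>>COC(OC)c1cccc[c:1]1[S:7][C:8](C)=[O:5]`, what is the barrier in two kinds of calculation, and what do I allow for on a next step of the same class?

Start with the bonds: C1-S7 forms and C1-O5 breaks. As drawn, from left to right, this step is a 1,3 shift of an aryl group from oxygen to sulfur in O-aryl thiono compounds. Now read the reactant from the ring outward. The ring is a benzene ring of six carbons, and C1 is the ring carbon that carries O5. The ring carbon next to C1 carries an acetal carbon, which bears two methoxy groups and one hydrogen. This makes the whole substituted ring the aryl group, attached through C1. O5 links C1 to C8, and C8 bears a methyl group and a double bond to S7. The reacting atoms therefore lie in a chain running C1, O5, C8, S7, with S7 at its far end and with no bond to C1 as drawn. In the product, C1 bears S7 through the new bond, O5-C8 rises to a double bond, and C8-S7 drops to a single bond. C8 now carries O5 as a carbonyl oxygen, and S7 now bridges the ring and C8.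

Counted from the reactant at its lowest located minimum: electronic energies, gas phase, geometries from B3LYP-D3(BJ)/def2-SVP throughout. The barrier of this step: 40.8 kcal/mol at B3LYP/def2-SVP; 40.4 kcal/mol at B3LYP-D3(BJ)/def2-SVP; the move, -0.4 kcal/mol. In its class, 253 steps computed alike, the same change comes to -0.2 kcal/mol in the median and to between -0.5 kcal/mol and +0.3 kcal/mol in eight of ten: this step lies inside that span. A small median move, -0.2 kcal/mol: the allowance is what to mind; the barrier at B3LYP-D3(BJ)/def2-SVP of a next step computed alike is estimated by its barrier at B3LYP/def2-SVP with the class's median added, give or take 0.5 kcal/mol: of the steps counted, eight of ten or more bear that out. Left as it stands, this step's 40.8 kcal/mol at B3LYP/def2-SVP lies 0.4 kcal/mol from its barrier at B3LYP-D3(BJ)/def2-SVP; after the median is added the sum, 40.6 kcal/mol, stands 0.2 kcal/mol away, within the allowance. This step belongs to the 253 steps counted.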